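How high is the barrier of this step, and in what kind of energy and from what zero is that height counted?

In `[N-:5]=[N+:4]=[O:3].COC(=O)C[C:7]#[C:9]C>>COC(=O)C[c:7]1[n:5][n:4][o:3][c:9]1C`, C9 carries a methyl group, while C7 carries a methylene group that bears the methyl ester group. The other partner has O3 at one end and N5 at the other, with N4 between them.

As drawn, from left to right, this step is a 1,3-dipolar cycloaddition of nitrous oxide to an alkyne.

O3-C9 and N5-C7 form, and the ring of `COC(=O)C[c:7]1[n:5][n:4][o:3][c:9]1C` closes on five atoms: O3, N4, N5, C7 and C9.

From the structures one would expect nitrous oxide to be a reluctant partner. The forecaster reasoned that bending this stable linear molecule and localising charge at its ends should cost a lot. The alkyne would react almost like an unactivated one, with the ester group insulated by the methylene. The forecaster expected a clearly downhill step. It reasoned that the new ring should help the energy balance. A weak nitrogen-oxygen bond in the product would limit the gain.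

For the numbers, the level is ωB97M-V/def2-TZVP//B3LYP-D3(BJ)/def2-SVP in the gas phase, the energies are given in electronic energy and a barrier is counted from the separated molecules, unless something else is named. The calculation places the saddle point at a barrier of 28.2 kcal/mol above the separated molecules, in electronic energy at ωB97M-V/def2-TZVP//B3LYP-D3(BJ)/def2-SVP in the gas phase.

The blind forecast of 29.0 kcal/mol for the barrier in electronic energy above the separated molecules at ωB97M-V/def2-TZVP//B3LYP-D3(BJ)/def2-SVP in the gas phase proved 0.8 kcal/mol too high, which counts as a hit.

Zero-point energy comes next, with a barrier of 28.9 kcal/mol above the separated molecules, in electronic energy with zero-point energy at ωB97M-V/def2-TZVP//B3LYP-D3(BJ)/def2-SVP in the gas phase. Enthalpy then gives a barrier of 28.2 kcal/mol above the separated molecules, in enthalpy at ωB97M-V/def2-TZVP//B3LYP-D3(BJ)/def2-SVP in the gas phase.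

The free energy of activation is the difference in free energy between the transition state and the starting molecules at a given temperature and standard state.

For this quantity the calculation arrives at a barrier of 39.9 kcal/mol above the separated molecules, in free energy (harmonic, 1 atm) at ωB97M-V/def2-TZVP//B3LYP-D3(BJ)/def2-SVP in the gas phase. Treating the low modes after Grimme gives a barrier of 40.0 kcal/mol above the separated molecules, in free energy (low modes after Grimme, 1 atm) at ωB97M-V/def2-TZVP//B3LYP-D3(BJ)/def2-SVP in the gas phase.

The molar standard state comes to a barrier of 38.0 kcal/mol above the separated molecules, in free energy (harmonic, 1 M) at ωB97M-V/def2-TZVP//B3LYP-D3(BJ)/def2-SVP in the gas phase in the harmonic treatment. With the low modes after Grimme, that standard state yields a barrier of 38.1 kcal/mol above the separated molecules, in free energy (low modes after Grimme, 1 M) at ωB97M-V/def2-TZVP//B3LYP-D3(BJ)/def2-SVP in the gas phase.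

The count can also start from the complex of the two partners, the minimum at the reactant end of the path.

From that zero the saddle point stands at a barrier of 30.9 kcal/mol above the complex of the two partners, in electronic energy at ωB97M-V/def2-TZVP//B3LYP-D3(BJ)/def2-SVP in the gas phase. The same zero yields a barrier of 33.8 kcal/mol above the complex of the two partners, in free energy (harmonic, 1 atm) at ωB97M-V/def2-TZVP//B3LYP-D3(BJ)/def2-SVP in the gas phase.

What remains is where the step leads.

The path ends with a -44.3 kcal/mol reaction energy between the minima at the two ends of the path, in electronic energy at ωB97M-V/def2-TZVP//B3LYP-D3(BJ)/def2-SVP in the gas phase.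

The step shows a -42.0 kcal/mol reaction energy between the minima at the two ends of the path, in electronic energy at B3LYP-D3(BJ)/def2-SVP in the gas phase.

The two sides have a -47.9 kcal/mol reaction energy between the separate, relaxed molecules of the two sides, in electronic energy at ωB97M-V/def2-TZVP//B3LYP-D3(BJ)/def2-SVP in the gas phase.

The blind forecast of -38.0 kcal/mol for the reaction energy in electronic energy between the separate, relaxed molecules of the two sides at ωB97M-V/def2-TZVP//B3LYP-D3(BJ)/def2-SVP in the gas phase proved 9.9 kcal/mol too high.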